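Two bonds have to break and none has to form in `C[C@H]1[C@H]([N+](=O)[O-])[C@H:8]2[N:3]=[N:5][C@@H:2]1[CH:6]=[N:7]2>>C[C@H]1[C@H]([N+](=O)[O-])[CH:8]=[N:7][CH:6]=[CH:2]1.[N:5]#[N:3]`: C2-N5 and N3-C8. These two tie the pair N3 and N5 to the ring carbons C2 and C8, and that pair leaves as dinitrogen, `N#N`.

As drawn, from left to right, this step is a retro-Diels-Alder loss of dinitrogen from the bridged adduct of an azine and an alkene or allene.

What becomes of the atoms left behind? The organic product `C[C@@H]1[CH:2]=[CH:6][N:7]=[CH:8][C@H]1[N+](=O)[O-]` is a six-membered ring with one nitrogen in it. Read against the reactant, C2-C6 rises to a double bond, C8-N7 rises to a double bond, and N7-C6 drops to a single bond. N5-N3, drawn double in the reactant, ends triple in dinitrogen. The nitro group stands on the carbon bonded to C8 and the methyl group on the carbon bonded to C2. The drawing changes no bond at either of these two carbons.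

How high is the saddle point between the reactant and these products? What follows is electronic energy at ωB97M-V/def2-TZVP on geometries from B3LYP-D3(BJ)/def2-SVP in the gas phase, with each barrier counted from the reactant at its lowest located minimum, wherever nothing else is named. The step has a barrier that comes to 11.0 kcal/mol above the reactant at its lowest located minimum, in electronic energy at ωB97M-V/def2-TZVP//B3LYP-D3(BJ)/def2-SVP in the gas phase.

From where is that climb counted? The reactant here is one molecule, so the count runs from that molecule alone. The minimum at the reactant end of the path is a starting point of its own, and it gives a barrier that comes to 11.0 kcal/mol above the minimum at the reactant end of the path, in electronic energy at ωB97M-V/def2-TZVP//B3LYP-D3(BJ)/def2-SVP in the gas phase.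

What does each level give when the structures stay as they are? One set of structures, the saddle point and the minima on both sides as optimised at B3LYP-D3(BJ)/def2-SVP, gives a barrier in electronic energy above the reactant at its lowest located minimum in the gas phase of 7.3 kcal/mol at B3LYP-D3(BJ)/def2-SVP, 7.2 kcal/mol at B3LYP-D3(BJ)/6-31G(d), 10.2 kcal/mol at PBE0-D3(BJ)/def2-TZVP and 11.0 kcal/mol at ωB97M-V/def2-TZVP.

How do these values stand against the level that produced the geometry? A change of basis set comes first. In electronic energy in the gas phase, the change from B3LYP-D3(BJ)/def2-SVP to B3LYP-D3(BJ)/6-31G(d)//B3LYP-D3(BJ)/def2-SVP moves the barrier, counted from the reactant at its lowest located minimum, by 0.1 kcal/mol: the two values count as about the same. A change of both functional and basis set comes next. In electronic energy in the gas phase, the change from B3LYP-D3(BJ)/def2-SVP to PBE0-D3(BJ)/def2-TZVP//B3LYP-D3(BJ)/def2-SVP raises the barrier, counted from the reactant at its lowest located minimum, by 2.9 kcal/mol.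

Where does the step lead once the dinitrogen has left? The step has a reaction energy of -35.9 kcal/mol between the minima at the two ends of the path, in electronic energy at ωB97M-V/def2-TZVP//B3LYP-D3(BJ)/def2-SVP in the gas phase. The path shows a reaction energy of -33.9 kcal/mol between the minima at the two ends of the path, in electronic energy at B3LYP-D3(BJ)/def2-SVP in the gas phase.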